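You have to start where the forecaster started. It had the structures in front of it, the bonds that change, the level and the medium. It had no number from the calculation: no energy, no length, no bond order. You get the same view now, so read it slowly before anything else is said.

Here is the step as drawn: `Fc1cc(F)cc([CH2:4][OH:8])c1.FC[CH:7]=[O:9]>>Fc1cc(F)cc([CH:4]=[O:8])c1.FC[CH2:7][OH:9]`. The step drawn here, read from left to right, is an uncatalysed transfer of two hydrogens from an alcohol to a carbonyl group. Partner A is `[OH:8][CH2:4]c1cc(F)cc(F)c1`, which bears O8, C4, H4 and H8, and partner B is `[O:9]=[CH:7]CF`, which bears C7 and O9.

What can you read off the drawing? On the left, C4 stands on a ring with two fluorine atoms, and it carries O8 and H4, while H8 sits on O8. In partner B, C7 is double-bonded to O9 and joined to a carbon that bears one fluorine. On the right, the former H4 sits on C7 and the former H8 sits on O9. Count the changes: two bonds form, H4-C7 and H8-O9, and two bonds break, H4-C4 and O8-H8. C4-O8 rises to a double bond, and C7-O9 drops to a single bond.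

What would you make of this with nothing but the drawing? The forecaster reasoned that no metal or acid would help here, and that both hydrogens would have to move together in a single ring. It reasoned that H4 would have to leave a carbon not yet carbonyl-like while the accepting carbon was still planar, and that this difficulty would set the height of the barrier. The forecaster thought the fluorines on the ring would make H4 somewhat less willing to depart. It argued that the same ring should stabilise the aldehyde product, and that the fluorine beside C7 should make C7 a keener acceptor. The forecaster concluded that these effects would roughly cancel, and that the transition state would sit near the middle of the path. The forecaster pictured H8 shuttling between O8 and O9 close to the midpoint. It expected H8 to lie marginally nearer O9 than O8, since O9 would be the oxygen turning alkoxide-like.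

That leaves four things to check: the two lengths around H8, the position of the transition state and the height of the barrier.

Start with the geometry. The calculation locates a saddle point with a single imaginary frequency of 1439i cm-1, and the path has a single stage. What moves in that mode? H8-O9 makes up 31% of the stretching of the four forming and breaking bonds in the imaginary mode, and O8-H8 makes up 28% of the stretching of the four forming and breaking bonds in the imaginary mode. On the carbon side, H4-C7 makes up 20% of the stretching of the four forming and breaking bonds in the imaginary mode, and H4-C4 makes up 21% of the stretching of the four forming and breaking bonds in the imaginary mode. Around H4 the optimised structure has H4-C4 at 1.35 Å at the transition state and H4-C7 at 1.33 Å.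

Now to H8, the hydrogen between the two oxygens. Where does the new bond to O9 end up? The path closes with H8-O9 at 0.97 Å at the product end of the path. On the saddle itself you find H8-O9 at 1.23 Å at the transition state, and the forecast of 1.20 Å for H8-O9 proved 0.03 Å too short, which counts as a hit. Now look across H8 to the bond that breaks. It opens from O8-H8 at 0.98 Å at the reactant end of the path. The saddle structure then has O8-H8 at 1.16 Å at the transition state. The forecast of 1.22 Å for O8-H8 proved 0.06 Å too long, which counts as a hit. The guess that H8 would lie marginally nearer O9 did not hold, though: on the saddle it lies nearer O8.

A word on terms before you go on: by bond order is meant the Wiberg bond order in the IAO basis, by charge the IAO charge, at B3LYP-D3(BJ)/def2-SVP. How far have the four bonds come? The bond order of H8-O9 at the transition state, 0.40, is smaller than that of H4-C7, 0.46, and the bond order of H4-C4 at the transition state, 0.45, and that of O8-H8, 0.48, are about the same. Between the heavy atoms you find a bond order of 1.29 for C4-O8 at the transition state and a bond order of 1.33 for C7-O9. The four forming and breaking bonds have made 47% of their change in bond order on average. The step has a synchronicity of 0.96 at the transition state. On the position of the saddle point, the blind forecast that the transition state would be central holds: the transition state is central.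

Now the energies. The level is ωB97X-D/def2-SVP//B3LYP-D3(BJ)/def2-SVP in the gas phase, the energies are given in enthalpy and a barrier is counted from the complex of the two partners, unless something else is named. Take the two partners apart at the saddle point and ask what each one pays. The electronic distortion energy of partner A at B3LYP-D3(BJ)/def2-SVP in the gas phase, 42.0 kcal/mol, is larger than that of partner B, 14.0 kcal/mol. The 42.0 kcal/mol of electronic energy to distort partner A, the 14.0 kcal/mol of electronic energy to distort partner B and the electronic interaction energy of -40.6 kcal/mol between them add up to the barrier of 15.4 kcal/mol in electronic energy above the separated molecules at B3LYP-D3(BJ)/def2-SVP in the gas phase.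

What separates the two ends of the step? Between them lies a reaction energy of -4.6 kcal/mol between the minima at the two ends of the path, in enthalpy at ωB97X-D/def2-SVP//B3LYP-D3(BJ)/def2-SVP in the gas phase.

How high, then, is the climb from the complex of the two partners? The calculation arrives at a barrier of 24.6 kcal/mol above the complex of the two partners, in enthalpy at ωB97X-D/def2-SVP//B3LYP-D3(BJ)/def2-SVP in the gas phase. The blind forecast of 33.0 kcal/mol for the barrier in enthalpy above the complex of the two partners at ωB97X-D/def2-SVP//B3LYP-D3(BJ)/def2-SVP in the gas phase proved 8.4 kcal/mol too high.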